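Question: what happens, bond by bond, in the step `C1CC1[C:6]#[N+:9][O-:5].CC/[CH:8]=[N:4]/C>>CC[C@H:8]1[O:5][N:9]=[C:6](C2CC2)[N:4]1C`, and how high is its barrier?

Partner A is `[O-:5][N+:9]#[C:6]C1CC1`, which bears O5, C6 and N9, and partner B is `CC/[CH:8]=[N:4]/C`, which bears N4 and C8. Partner A has the HOMO of partner A at -6.5 eV at B3LYP-D3(BJ)/def2-SVP and the LUMO of partner A at 0.4 eV at B3LYP-D3(BJ)/def2-SVP. Partner B has the HOMO of partner B at -6.7 eV at B3LYP-D3(BJ)/def2-SVP and the LUMO of partner B at 0.0 eV at B3LYP-D3(BJ)/def2-SVP. These four orbitals pair up in two ways across the partners, and the gap from the HOMO of partner B to the LUMO of partner A at B3LYP-D3(BJ)/def2-SVP, 7.1 eV, is larger than the gap from the HOMO of partner A to the LUMO of partner B at B3LYP-D3(BJ)/def2-SVP, 6.6 eV.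

As drawn, from left to right, this step is a 1,3-dipolar cycloaddition of a nitrile oxide to an imine.

Now the drawn structures. In partner A, C6 carries a cyclopropyl group and is triple-bonded to N9, which carries O5. In partner B, C8 carries an ethyl group and a hydrogen, N4 carries a methyl group, and the two are joined by a double bond. Two bonds must form: C6-N4 and O5-C8. No bond is drawn as breaking. C6-N9 is drawn triple on the left and double on the right, and N4-C8 drops to a single bond. The product is a five-membered ring of C8, O5, N9, C6 and N4.

Three questions are open. Do the two new bonds arise in a single passage over one saddle point? How far has each come there? Which partner gives electrons?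

On the path, the path runs in one stage, and the saddle point has a single imaginary frequency of 388i cm-1. The optimised structure there shows lengths of 2.04 Å for C6-N4 and 2.35 Å for O5-C8 at the transition state. The finished ring has C6-N4 at 1.39 Å at the product end of the path and O5-C8 at 1.43 Å.

Charges are IAO charges and bond orders are Wiberg bond orders in the IAO basis, at B3LYP-D3(BJ)/def2-SVP. The saddle point carries a C6-N4 bond order of 0.33 at the transition state and an O5-C8 bond order of 0.20. Along the path O5-C8 lags behind C6-N4. In the calculation, the two forming bonds have made 25% of their change in bond order on average at the transition state, and this is an early transition state.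

As for the electrons, partner B has given up 0.07 e of charge at the transition state, and partner A has taken up 0.07 e of charge at the transition state.

Energies come next. The level is ωB97M-V/def2-TZVP//B3LYP-D3(BJ)/def2-SVP in the gas phase, the energies are given in electronic energy and a barrier is counted from the separated molecules, unless something else is named. What does it cost to bend each partner into shape? The electronic distortion energy of partner B at B3LYP-D3(BJ)/def2-SVP in the gas phase, 4.6 kcal/mol, is smaller than that of partner A, 20.8 kcal/mol. With the attraction between the bent partners included, the 20.8 kcal/mol of electronic energy to distort partner A, the 4.6 kcal/mol of electronic energy to distort partner B and the electronic interaction energy of -18.3 kcal/mol between them add up to the barrier of 7.1 kcal/mol in electronic energy above the separated molecules at B3LYP-D3(BJ)/def2-SVP in the gas phase.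

How high is the barrier at the reference method? The calculation arrives at a 10.6 kcal/mol barrier in electronic energy above the separated molecules at ωB97M-V/def2-TZVP//B3LYP-D3(BJ)/def2-SVP in the gas phase.

Where does the step end? It ends at the ring, with a reaction energy that comes to -47.3 kcal/mol in electronic energy between the separate, relaxed molecules of the two sides at ωB97M-V/def2-TZVP//B3LYP-D3(BJ)/def2-SVP in the gas phase.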